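The question is how high the barrier of the step `c1ccc([N-:6][N+:4]#[CH:5])cc1.CC(C)[C:7]#[CH:3]>>CC(C)[c:7]1[cH:5][n:4][n:6](-c2ccccc2)[cH:3]1` is, and what that height depends on.

In `c1ccc([N-:6][N+:4]#[CH:5])cc1`, N6 carries the phenyl ring and is bonded to N4, and C5 at the other end of the chain carries a single hydrogen. In `CC(C)[C:7]#[CH:3]`, C7 carries the isopropyl group, and C3 is the terminal alkyne carbon with its hydrogen. Two bonds form, C5-C7 and N6-C3. The product `CC(C)c1cnn(-c2ccccc2)c1` contains a five-membered ring with two adjacent nitrogens, and the phenyl ring and the isopropyl group stay on it as substituents. As drawn, from left to right, this step is a 1,3-dipolar cycloaddition of a nitrile imine to an alkyne.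

The forecaster reasoned that two pi bonds would become two sigma bonds in an aromatic ring. That should make the step strongly downhill. The forecaster judged the dipole highly reactive. It reasoned that C5 would prefer the terminal carbon C3. It expected the pairing of C5 with the substituted carbon C7 to be the less natural one. That pairing should lift the barrier above that of the other regiochemistry.

What follows is electronic energy at ωB97M-V/def2-TZVP on geometries from B3LYP-D3(BJ)/def2-SVP in the gas phase, with each barrier counted from the separated molecules, wherever nothing else is named. In the calculation, the step has a barrier that comes to 9.6 kcal/mol in electronic energy above the separated molecules at ωB97M-V/def2-TZVP//B3LYP-D3(BJ)/def2-SVP in the gas phase. On the height of this climb, the blind forecast of 13.0 kcal/mol for the barrier in electronic energy above the separated molecules at ωB97M-V/def2-TZVP//B3LYP-D3(BJ)/def2-SVP in the gas phase lies 3.4 kcal/mol over the calculated value.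

The answer now depends on the kind of energy. Zero-point energy is the first correction, and it yields a barrier that comes to 10.3 kcal/mol in electronic energy with zero-point energy above the separated molecules at ωB97M-V/def2-TZVP//B3LYP-D3(BJ)/def2-SVP in the gas phase. Enthalpy yields a barrier that comes to 10.1 kcal/mol in enthalpy above the separated molecules at ωB97M-V/def2-TZVP//B3LYP-D3(BJ)/def2-SVP in the gas phase. Free energy in its harmonic form yields a barrier that comes to 21.9 kcal/mol in free energy (harmonic, 1 atm) above the separated molecules at ωB97M-V/def2-TZVP//B3LYP-D3(BJ)/def2-SVP in the gas phase. The treatment of the low modes then yields a barrier that comes to 23.3 kcal/mol in free energy (low modes after Grimme, 1 atm) above the separated molecules at ωB97M-V/def2-TZVP//B3LYP-D3(BJ)/def2-SVP in the gas phase. The standard state of a dissolved species is the reference concentration at which its free energy is quoted. Changing that reference in the harmonic form yields a barrier that comes to 20.0 kcal/mol in free energy (harmonic, 1 M) above the separated molecules at ωB97M-V/def2-TZVP//B3LYP-D3(BJ)/def2-SVP in the gas phase. Applying both choices yields a barrier that comes to 21.4 kcal/mol in free energy (low modes after Grimme, 1 M) above the separated molecules at ωB97M-V/def2-TZVP//B3LYP-D3(BJ)/def2-SVP in the gas phase.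

The answer also depends on the method applied to fixed geometries. Level after level on the same structures (the saddle point and the minima on both sides, from B3LYP-D3(BJ)/def2-SVP), the barrier in electronic energy above the separated molecules in the gas phase reads 6.1 kcal/mol at B3LYP-D3(BJ)/def2-SVP, 10.5 kcal/mol at B3LYP/6-31G(d), 4.4 kcal/mol at B3LYP-D3(BJ)/6-31G(d), 5.8 kcal/mol at PBE0-D3(BJ)/def2-SVP and 9.6 kcal/mol at ωB97M-V/def2-TZVP. The first comparison removes the dispersion correction: in electronic energy in the gas phase, the change from B3LYP-D3(BJ)/def2-SVP to B3LYP/6-31G(d)//B3LYP-D3(BJ)/def2-SVP raises the barrier, counted from the separated molecules, by 4.4 kcal/mol. The second comparison keeps that correction: in electronic energy in the gas phase, the change from B3LYP-D3(BJ)/def2-SVP to B3LYP-D3(BJ)/6-31G(d)//B3LYP-D3(BJ)/def2-SVP lowers the barrier, counted from the separated molecules, by 1.7 kcal/mol. The third comparison replaces the functional: in electronic energy in the gas phase, the change from B3LYP-D3(BJ)/def2-SVP to PBE0-D3(BJ)/def2-SVP//B3LYP-D3(BJ)/def2-SVP moves the barrier, counted from the separated molecules, by 0.3 kcal/mol: the two values count as about the same.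

Continuum solvents come last. For the polar medium, going from the gas phase to a conductor-like polarizable continuum model of acetonitrile at B3LYP-D3(BJ)/def2-SVP, in electronic energy, raises the barrier, counted from the separated molecules, by 1.6 kcal/mol. The second model of that solvent gives a further figure: going from the gas phase to the SMD (solvation model based on density) continuum model of acetonitrile at B3LYP-D3(BJ)/def2-SVP, in electronic energy, moves the barrier, counted from the separated molecules, by 0.9 kcal/mol: the two values count as about the same. For the aromatic solvent, going from the gas phase to a conductor-like polarizable continuum model of toluene at B3LYP-D3(BJ)/def2-SVP, in electronic energy, moves the barrier, counted from the separated molecules, by 0.9 kcal/mol: the two values count as about the same. Its second model completes the series: going from the gas phase to the SMD (solvation model based on density) continuum model of toluene at B3LYP-D3(BJ)/def2-SVP, in electronic energy, moves the barrier, counted from the separated molecules, by 0.5 kcal/mol: the two values count as about the same.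

The path closes with a -104.7 kcal/mol reaction energy in electronic energy between the minima at the two ends of the path at ωB97M-V/def2-TZVP//B3LYP-D3(BJ)/def2-SVP in the gas phase. The geometry method gives a -101.5 kcal/mol reaction energy in electronic energy between the minima at the two ends of the path at B3LYP-D3(BJ)/def2-SVP in the gas phase. The separated sides give a -108.5 kcal/mol reaction energy in electronic energy between the separate, relaxed molecules of the two sides at ωB97M-V/def2-TZVP//B3LYP-D3(BJ)/def2-SVP in the gas phase. The blind forecast of -78.0 kcal/mol for the reaction energy in electronic energy between the separate, relaxed molecules of the two sides at ωB97M-V/def2-TZVP//B3LYP-D3(BJ)/def2-SVP in the gas phase lies 30.5 kcal/mol over the calculated value.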